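The forecaster thought at once of the two ends of the chain. The step as drawn is `CC(=O)N[C:6](/[CH:5]=[CH:3]\[CH:4]=[CH2:1])=[CH2:2]>>CC(=O)N[C:6]1=[CH:5][CH:3]=[CH:4][CH2:1][CH2:2]1`.

As drawn, from left to right, this step is a 6 pi electrocyclic ring closure.

What do the structures show? On the left, a chain of six carbons runs C1, C4, C3, C5, C6, C2, with double bonds at C1-C4, C3-C5 and C6-C2. C1 and C2 are both methylene ends. The acetamido group hangs by its nitrogen on C6, an inner carbon of the chain. On the right, a six-membered ring stands closed. C1-C2 forms as the new bond. C4-C3 and C5-C6 each rise to a double bond, and C1-C4, C3-C5 and C6-C2 each drop to a single bond. The nitrogen stays attached to C6, now a ring carbon.

How would the chain ends reach each other? The forecaster reasoned that the C3-C5 double bond already had the geometry that brings them close. It reasoned that the chain would need only rotation about its two single bonds.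

How high should the barrier be? The forecaster assumed that the acetamido group would act as a moderate donor and would ease the closure a little. It expected no stronger effect because the group would sit on an inner carbon and away from a chain end. The forecaster reasoned that the lowest form of the reactant would be extended, and that the cost of folding it would be counted in the barrier. The forecaster concluded that these points should fix its figure for the barrier.

Where should the transition state lie? The forecaster pictured a forming bond that would still be long at the saddle point. It reasoned that C1-C2 would stand about midway between its separation in the folded reactant and the final single bond. The forecaster concluded that the transition state would be central.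

Now the calculation. What follows is electronic energy at ωB97M-V/def2-TZVP on geometries from B3LYP-D3(BJ)/def2-SVP in the gas phase wherever nothing else is named, with each barrier counted from the reactant at its lowest located minimum.

What kind of stationary point has been reached? The optimised saddle point carries a single imaginary frequency of 503i cm-1.

How high is the climb to it? The calculation puts it at a 27.1 kcal/mol barrier in electronic energy above the reactant at its lowest located minimum at ωB97M-V/def2-TZVP//B3LYP-D3(BJ)/def2-SVP in the gas phase.

The blind forecast of 29.0 kcal/mol for the barrier in electronic energy above the reactant at its lowest located minimum at ωB97M-V/def2-TZVP//B3LYP-D3(BJ)/def2-SVP in the gas phase lies 1.9 kcal/mol over the calculated value and counts as a hit.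

What lies on the far side? The closure comes with a reaction energy of -23.2 kcal/mol in electronic energy between the separate, relaxed molecules of the two sides at ωB97M-V/def2-TZVP//B3LYP-D3(BJ)/def2-SVP in the gas phase.

How long is the new bond at the top of the climb? The optimised structure has C1-C2 measuring 2.29 Å at the transition state.

The forecast of 2.18 Å for C1-C2 is 0.11 Å shorter than the calculated value and counts as a hit.

The closed ring then has C1-C2 measuring 1.53 Å at the product end of the path.

How far have the bonds changed at the saddle point? The bond orders are of Wiberg's kind, in the IAO basis and the charges are IAO charges, at B3LYP-D3(BJ)/def2-SVP. The new bond stands with a C1-C2 bond order of 0.41 at the transition state, and C1-C2 stands at 39% of its change in bond order. Three chain bonds show a C1-C4 bond order of 1.49, a C3-C5 bond order of 1.45 and a C6-C2 bond order of 1.42. The other two chain bonds show a C4-C3 bond order of 1.41 and a C5-C6 bond order of 1.34.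

What do the chain ends carry? One end has a charge of -0.27 e on C1 at the reactant end of the path, set beside a charge of -0.26 e on C1 at the transition state. The other end has a charge of -0.34 e on C2 at the reactant end of the path, set beside a charge of -0.29 e on C2 at the transition state.

What remains is the course of the path and the place of the saddle point on it. Along the path the bonds change in one stage. As for that place, the blind forecast that the transition state would be central does not hold: the transition state is early.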